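In `COC(=O)[c:6]1o[cH:3][cH:8][cH:5]1`, the ester group sits on C6, right next to the ring oxygen, and C3, the carbon on the other side of that oxygen, carries a hydrogen. In `C/[N:2]=[CH:1]/C1CC1`, C1 bears the cyclopropyl group and a hydrogen, and N2 bears the methyl group.

What becomes of these atoms? The step as drawn runs `COC(=O)[c:6]1o[cH:3][cH:8][cH:5]1.C/[N:2]=[CH:1]/C1CC1>>COC(=O)[C@@:6]12O[C@@H:3]([CH:8]=[CH:5]1)[N:2](C)[C@H:1]2C1CC1`.

The step drawn here, read from left to right, is a hetero-Diels-Alder reaction of a diene with a heterodienophile.

Two bonds form: C6-C1 joins the carbon with the ester group to the carbon with the cyclopropyl group, and C3-N2 joins the carbon with the hydrogen to the nitrogen with the methyl group. C1-N2 drops to a single bond. C6-C5 and C8-C3 each drop to a single bond, and C5-C8 rises to a double bond. In the product, the ring oxygen bridges C6 and C3.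

What was located for this change? The saddle point and the minima on both sides were optimised at B3LYP-D3(BJ)/def2-SVP in the gas phase, and every other level here is a single point on those geometries. At the saddle point the reacting atoms form a ring of six atoms, and the shape is endo, with the cyclopropyl group as the reference group.

How high is the barrier to this ring, and how far does its number differ from level to level?

Unless something else is named, barriers are counted from the separated molecules and given in electronic energy, in the gas phase, at B3LYP-D3(BJ)/def2-SVP.

With the saddle point and the minima on both sides kept as optimised at B3LYP-D3(BJ)/def2-SVP, the barrier in electronic energy above the separated molecules in the gas phase comes to 27.4 kcal/mol at B3LYP-D3(BJ)/def2-SVP, 32.7 kcal/mol at B3LYP-D3(BJ)/def2-TZVP, 27.9 kcal/mol at M06-2X/6-31G(d), 23.7 kcal/mol at PBE0-D3(BJ)/def2-SVP, 31.6 kcal/mol at ωB97X-D/6-311+G(d,p) and 29.0 kcal/mol at ωB97X-D/def2-SVP.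

Now the two ends of the step: how much energy lies between the reactants and the product? The calculation returns a reaction energy that comes to 5.3 kcal/mol in electronic energy between the separate, relaxed molecules of the two sides at B3LYP-D3(BJ)/def2-SVP in the gas phase. The first two single points yield a reaction energy that comes to 12.0 kcal/mol in electronic energy between the separate, relaxed molecules of the two sides at B3LYP-D3(BJ)/def2-TZVP//B3LYP-D3(BJ)/def2-SVP in the gas phase and a reaction energy that comes to -0.6 kcal/mol in electronic energy between the separate, relaxed molecules of the two sides at M06-2X/6-31G(d)//B3LYP-D3(BJ)/def2-SVP in the gas phase. The third yields a reaction energy that comes to -3.1 kcal/mol in electronic energy between the separate, relaxed molecules of the two sides at PBE0-D3(BJ)/def2-SVP//B3LYP-D3(BJ)/def2-SVP in the gas phase. The remaining two yield a reaction energy that comes to 1.6 kcal/mol in electronic energy between the separate, relaxed molecules of the two sides at ωB97X-D/6-311+G(d,p)//B3LYP-D3(BJ)/def2-SVP in the gas phase and a reaction energy that comes to -1.7 kcal/mol in electronic energy between the separate, relaxed molecules of the two sides at ωB97X-D/def2-SVP//B3LYP-D3(BJ)/def2-SVP in the gas phase.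

Back to the saddle point: how far does each single point stand from the level of the geometry? Taking the levels in the same order, going from B3LYP-D3(BJ)/def2-SVP to B3LYP-D3(BJ)/def2-TZVP//B3LYP-D3(BJ)/def2-SVP, in electronic energy in the gas phase, raises the barrier, counted from the separated molecules, by 5.3 kcal/mol. Next, going from B3LYP-D3(BJ)/def2-SVP to M06-2X/6-31G(d)//B3LYP-D3(BJ)/def2-SVP, in electronic energy in the gas phase, moves the barrier, counted from the separated molecules, by 0.5 kcal/mol: the two values count as about the same. For the third single point, going from B3LYP-D3(BJ)/def2-SVP to PBE0-D3(BJ)/def2-SVP//B3LYP-D3(BJ)/def2-SVP, in electronic energy in the gas phase, lowers the barrier, counted from the separated molecules, by 3.7 kcal/mol. For the fourth, going from B3LYP-D3(BJ)/def2-SVP to ωB97X-D/6-311+G(d,p)//B3LYP-D3(BJ)/def2-SVP, in electronic energy in the gas phase, raises the barrier, counted from the separated molecules, by 4.2 kcal/mol. Finally, going from B3LYP-D3(BJ)/def2-SVP to ωB97X-D/def2-SVP//B3LYP-D3(BJ)/def2-SVP, in electronic energy in the gas phase, raises the barrier, counted from the separated molecules, by 1.6 kcal/mol.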